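The forecaster could see the drawn structures and the list of bonds that change, but it could see no energy and no length. The step as drawn is `N1(C)CCN(c2ccc(Oc3cc[c:4]([cH:5][c:3]3O)Cl)cc2)CC1.[CH3:6]>>C1(Oc2ccc(cc2)N2CCN(C)CC2)=CC=[C:4](Cl)[C@@H:5]([CH3:6])[C:3]1O`. In kind, the step is an addition of a small carbon radical to a ring carbon of a six-membered aromatic ring. In the substrate C5 carries a hydrogen and lies between C3, which bears the hydroxyl group, and C4, which bears chlorine. The one bond drawn as forming is C5-C6, and none is drawn as breaking. Between the two drawn sides, C5-C3 and C4-C5 each drop to a single bond.

The forecaster reasoned that the cost of the barrier was a partial loss of the ring's stabilisation. It expected the early formation of a strong carbon-carbon bond to offset that cost. The forecaster reasoned that the unpaired electron in the adduct would reach C3 and C4. It expected the hydroxyl group and the chlorine to stabilise the radical a little through their lone pairs. The forecaster judged that the aryloxy group would have little direct effect on the attack site. It reasoned that the ring would neither help nor hinder the methyl radical much. The forecaster reasoned from the barrier of methyl addition to plain benzene and expected the substituents to lower that value slightly. The step was expected to be clearly exothermic, so the transition state should come early. The forecaster expected a long forming bond at C5-C6.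

For the energies that follow, the scale is gas-phase electronic energy, from the separated molecules. Both energies and geometries were taken from OrbMol v2 (a neural network potential). The calculation arrives at a barrier of 7.7 kcal/mol. The blind guess of 8.5 kcal/mol for the barrier came out 0.8 kcal/mol too high. For the step as a whole, the same calculation yields a reaction energy of -19.8 kcal/mol, between the separated, relaxed molecules of the two sides. The path was traced from a single initial conformer.

The geometry comes next, with the ring bonds on either side of C5. These show C5-C3 measuring 1.38 Å at the reactant end and C4-C5 at 1.39 Å at the reactant end of the path. Beside them stand C5-C3 at 1.41 Å in the transition state and C4-C5 at 1.41 Å at the transition state. The optimised structures then have C5-C3 measuring 1.49 Å at the path's product end and C4-C5 at 1.50 Å at the path's end. The new bond shows C5-C6 measuring 1.54 Å at the product end of the path. The remaining distance is the forming bond, with a C5-C6 separation of 2.20 Å in the transition state. The forecast of 2.30 Å for C5-C6 ended up 0.10 Å too long. The potential stands in for ωB97M-V in def2-TZVPD. A correction fitted to DFT on steps of this kind raised the energy of the separated reactants by four tenths of a kcal/mol.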